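`Cl[C:9]#[N+:7][O-:6].C[C:2](C)=[N:5]C(F)(F)F`

A chlorine atom sits on C9 of the nitrile oxide, and C9 is joined by a triple bond to N7, which carries a formal positive charge and bears O6 with its formal negative charge. In the imine, two methyl groups sit on C2, and a trifluoromethyl group sits on N5, the other end of the double bond. The step is drawn as `Cl[C:9]#[N+:7][O-:6].C[C:2](C)=[N:5]C(F)(F)F>>C[C:2]1(C)[O:6][N:7]=[C:9](Cl)[N:5]1C(F)(F)F`. As drawn, from left to right, this step is a 1,3-dipolar cycloaddition of a nitrile oxide to an imine.

Neither C9 nor C2 carries a hydrogen atom. The nitrile oxide offers a chain of three atoms, O6, N7 and C9, with chlorine beyond C9, and the two ends of that chain are the atoms that take up new partners. In the imine, the partners are the two atoms of the double bond, C2 and N5. Two bonds form: C9-N5 joins the chlorine-bearing carbon to the imine nitrogen, and O6-C2 joins the oxygen to the carbon with the two methyl groups. C9-N7 drops from a triple bond to a double bond, and N5-C2 drops to a single bond. O6-N7 is drawn as a single bond on both sides of the arrow. No atom leaves, and both reactants end up in one product. What is new in that product is a ring of five atoms, in which C2 now bears O6 and N5 beside its methyl groups, C9 bears N5 beside its chlorine, and N5 bears C9 and C2 beside its trifluoromethyl group. The product is drawn with no formal charges.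

Electronic energies in the gas phase, barriers from the separated molecules; both levels on geometries from B3LYP-D3(BJ)/def2-SVP. From M06-2X/def2-TZVP to ωB97M-V/def2-TZVP this step's barrier goes from 10.9 kcal/mol to 7.6 kcal/mol: by -3.3 kcal/mol. The class's own record, 66 steps computed alike: a median move of -2.7 kcal/mol, eight of ten from -3.3 kcal/mol to -1.7 kcal/mol: this step lies at the lower edge of that span. Add the class's median to a barrier at M06-2X/def2-TZVP: in eight of ten or more of these steps the sum lay within 1.0 kcal/mol of the barrier at ωB97M-V/def2-TZVP; on a next step of the class allow for as much. For this step too the sum came within the allowance: 8.2 kcal/mol, 0.6 kcal/mol from its barrier at ωB97M-V/def2-TZVP; taken as it is, the barrier at M06-2X/def2-TZVP misses that at ωB97M-V/def2-TZVP by 3.3 kcal/mol; this step is itself among the 66 steps counted.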